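The forecaster thought of a sigmatropic shift of an allyl vinyl ether as soon as it saw `C=CO[C@@H](C=C)c1ccccc1Cl`. I follow that thought with the labels in hand: `Clc1ccccc1[C@@H:7]([O:2][CH:4]=[CH2:5])[CH:1]=[CH2:3]>>Clc1ccccc1/[CH:7]=[CH:1]\[CH2:3][CH2:5][CH:4]=[O:2]`. O2 sits between C7 and C4. C7 carries the chlorophenyl ring and the vinyl group that begins at C1. C4 is doubly bonded to C5. In the product `[O:2]=[CH:4][CH2:5][CH2:3]/[CH:1]=[CH:7]\c1ccccc1Cl` the oxygen belongs to an aldehyde and the chain is joined through C5 and C3. The changes can be read off the drawings. C5-C3 forms. O2-C7 breaks. C4-O2 rises to a double bond, and C7-C1 rises to a double bond. C5-C4 drops to a single bond, and C1-C3 drops to a single bond. The reacting atoms form a ring of six atoms, a chair.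

Now the forecaster's reasoning, step by step. The forecaster reasoned that the aryl group on C7 could stabilise positive or radical-like character as the oxygen leaves. It expected the breaking bond to be stretched beyond a normal single bond, and it expected the forming bond to be still long. The forecaster thought the ortho chlorine would oppose that stabilisation slightly. It concluded that the barrier should come out a little below that of an unsubstituted allyl vinyl ether. The forecaster pictured both bonds as roughly equally advanced, so it expected a transition state that would be central.

I turn to the geometry. I take the new carbon-carbon contact as my starting question. The optimised saddle point has a C5-C3 distance of 2.46 Å at the transition state, and the path ends with a C5-C3 distance of 1.55 Å at the product end of the path. On this contact: the blind forecast of 2.30 Å for C5-C3 at the transition state was 0.16 Å too short. Next I ask about the bond to oxygen. It starts with an O2-C7 distance of 1.43 Å at the reactant end of the path, and the saddle point shows an O2-C7 distance of 1.95 Å at the transition state. The forecast of 2.05 Å for O2-C7 was 0.10 Å too long, which counts as a hit.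

How far has each bond come? I need a convention before I answer: the charges are IAO charges and the bond orders are of Wiberg's kind, in the IAO basis, at B3LYP-D3(BJ)/def2-SVP. In that measure, C5-C3 has made 26% of its change in bond order at the transition state, and O2-C7 has made 54% of its change in bond order. The two bonds are thus less equally advanced than the forecaster pictured, with the breaking of O2-C7 ahead. I also note that on average the two forming and breaking bonds stand at 40% of their change in bond order. As for where the saddle point lies along the way, the blind forecast that the transition state would be central holds: this is a central transition state.

Only the height is left. I fix the terms once: what follows is free energy (low modes after Grimme, 1 M) at ωB97M-V/def2-TZVP on geometries from B3LYP-D3(BJ)/def2-SVP in the gas phase wherever nothing else is named, with each barrier counted from the reactant at its lowest located minimum. The product side comes with a reaction energy in free energy (low modes after Grimme, 1 M) between the separate, relaxed molecules of the two sides at ωB97M-V/def2-TZVP//B3LYP-D3(BJ)/def2-SVP in the gas phase that comes to -17.3 kcal/mol. For the climb itself the calculation finds a 35.5 kcal/mol barrier in free energy (low modes after Grimme, 1 M) above the reactant at its lowest located minimum at ωB97M-V/def2-TZVP//B3LYP-D3(BJ)/def2-SVP in the gas phase. Set against that number, the blind forecast of 27.0 kcal/mol for the barrier in free energy (low modes after Grimme, 1 M) above the reactant at its lowest located minimum at ωB97M-V/def2-TZVP//B3LYP-D3(BJ)/def2-SVP in the gas phase was 8.5 kcal/mol too low.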